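`FC(F)c1cccc[c:4]1[N+:1]#[C-:2]`

How high is the barrier for this step, how long are the two changing bonds at the transition state, and where on the path does that transition state stand?

The forecaster pictured the aryl carbon C4 sliding from N1 to C2, with C4 bridged between both atoms at the transition state. As drawn, from left to right, this step is a rearrangement of an isocyanide to a nitrile.

Before going through that reasoning, look at the drawing with me. In `[C-:2]#[N+:1][c:4]1ccccc1C(F)F` the ring carbon C4 is bonded to N1, and C2 is the outer atom of the isocyano group. A difluoromethyl group sits on the neighbouring ring carbon. In `[N:1]#[C:2][c:4]1ccccc1C(F)F` the ring carbon C4 is bonded to C2, and N1 is now the outer atom of a cyano group. So C4-C2 forms and C4-N1 breaks in the same step, while the rest of the ring and the difluoromethyl group stay as drawn.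

Now to the barrier. The forecaster reasoned that the cost would lie mainly in bending the aryl-nitrogen-carbon unit and stretching C4-N1 while the new bond to C2 was still long. It thought an aryl group would migrate more easily than an alkyl group. The ring's pi system should keep some bonding to both atoms during the slide. Its electrons should also ease the partial positive character developing at N1 and C4. The forecaster judged that the electron-withdrawing difluoromethyl group would slightly disfavor that positive character. It therefore expected a barrier somewhat above that of a plain aryl isocyanide.

For the geometry, the forecaster expected a fairly symmetric bridge. It reasoned that a nitrile would be much more stable than an isocyanide, and it inferred a strongly exothermic step. Such a step should have its transition state early, the forecaster concluded. It expected C4-N1 to be stretched past a normal single bond yet unbroken, and it expected the forming C4-C2 to be still rather long.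

Now take your questions in turn, beginning with the height. The level is ωB97M-V/def2-TZVP//B3LYP-D3(BJ)/def2-SVP in the gas phase and the energies are given in electronic energy, unless something else is named; a barrier is counted from the minimum at the reactant end of the path. The climb from `[C-]#[N+]c1ccccc1C(F)F` comes out as a 36.8 kcal/mol barrier in electronic energy above the minimum at the reactant end of the path at ωB97M-V/def2-TZVP//B3LYP-D3(BJ)/def2-SVP in the gas phase. The blind forecast of 33.0 kcal/mol for the barrier in electronic energy above the minimum at the reactant end of the path at ωB97M-V/def2-TZVP//B3LYP-D3(BJ)/def2-SVP in the gas phase was 3.8 kcal/mol too low. The step as a whole, from `[C-]#[N+]c1ccccc1C(F)F` to `N#Cc1ccccc1C(F)F`, has a -19.5 kcal/mol reaction energy in electronic energy between the minima at the two ends of the path at ωB97M-V/def2-TZVP//B3LYP-D3(BJ)/def2-SVP in the gas phase.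

Your second question concerns the two bonds, and the breaking one comes first. The calculation starts from C4-N1 measuring 1.38 Å at the reactant end of the path. The optimised saddle point has C4-N1 measuring 1.78 Å at the transition state. The forecast of 1.80 Å for C4-N1 was 0.02 Å too long, which counts as a hit.

On the new bond, the path ends with C4-C2 measuring 1.44 Å at the product end of the path. The same saddle point has C4-C2 measuring 1.64 Å at the transition state. The forecast of 1.90 Å for C4-C2 was 0.26 Å too long.

That leaves your third question, the place of the transition state on the path. By bond order is meant the Wiberg bond order in the IAO basis, by charge the IAO charge, at B3LYP-D3(BJ)/def2-SVP. The saddle point carries a bond order of 0.68 for C4-C2 at the transition state and a bond order of 0.45 for C4-N1. C4-C2 stands at 62% of its change in bond order, and C4-N1 stands at 59% of its change in bond order. The two forming and breaking bonds have made 60% of their change in bond order on average, with a synchronicity of 0.97 at the transition state. Along the path the bonds change in one stage. As to its position, the blind forecast that the transition state would be early does not hold: the transition state is late.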